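The groups on the reacting atoms can be read from the drawing: `O=[C:2]1[CH2:3]/[C:5](=C\c2ncco2)[O:7]1>>O=[C:2]=[CH2:3].C(c1ncco1)=[C:5]=[O:7]`. The step drawn here, read from left to right, is a [2+2] cycloreversion of a 4-alkylidene beta-lactone to two ketenes.

The reactant holds a four-membered ring closed by C2, C3, C5 and O7. C2 is a carbonyl carbon: it bears an oxygen outside the ring by a double bond and is joined by a single bond to the ring oxygen O7, and these atoms form the lactone group. C3 is a methylene group between C2 and C5 and carries two hydrogens and no other substituent. C5 is bonded to C3 and to O7, and outside the ring it bears a double bond to a carbon that holds one hydrogen and an oxazole ring. That oxazole ring is joined through its carbon between nitrogen and oxygen, and it holds no labelled atom. None of its bonds changes in the step, and the carbonyl double bond at C2 and the double bond from C5 to the carbon outside the ring stand on both sides of the drawing.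

Two bonds of the four-membered ring break, and they lie opposite each other in it: C3-C5 breaks and C2-O7 breaks. C3-C2 rises to a double bond. O7-C5 rises to a double bond. C2 now bears double bonds to C3 and to its oxygen in the parent ketene `[CH2:3]=[C:2]=O`, where C3 is a methylene end. C5 now bears double bonds to O7 and to the carbon with the oxazole ring in the substituted ketene `O=C=Cc1ncco1`.

Both barriers count from the reactant at its lowest located minimum, at B3LYP-D3(BJ)/def2-SVP in the gas phase, with geometries and harmonic frequencies of that level; in this class one molecule passes through the saddle point. Zero-point energy is what a molecule's vibrations keep at absolute zero; a barrier takes in its change from starting point to saddle point. 38.4 kcal/mol in electronic energy, 35.7 kcal/mol with zero-point energy: a correction of -2.7 kcal/mol. In the 55 reactions counted for this class the median correction is -2.8 kcal/mol, four in five from -3.1 kcal/mol to -2.6 kcal/mol. For a further reaction of the class: its electronic barrier less 2.8 kcal/mol, margin 0.3 kcal/mol: enough in at least four of five counted reactions. Here: 38.4 kcal/mol less 2.8 kcal/mol leaves 35.6 kcal/mol, against 35.7 kcal/mol computed: 0.1 kcal/mol apart, inside the margin.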